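`CCC[C:1]1=[CH:9][C:2](=[O:5])[C:7](=[O:3])[O:10]1`

I start with the bonds. O10-C7 breaks. C7-C2 breaks. Nothing new forms. The reactant `CCC[C:1]1=[CH:9][C:2](=[O:5])[C:7](=[O:3])[O:10]1` is a ring of five atoms: C1, C9, C2, C7 and O10. C1 carries the propyl group. C2 carries O5 and C7 carries O3, each as a carbonyl oxygen. With both of its ring bonds gone, C7 leaves with O3 as carbon monoxide, `[C-:7]#[O+:3]`. C7-O3 ends as a triple bond. What stays is the open chain `CCC[C:1](=[O:10])[CH:9]=[C:2]=[O:5]`. O10-C1 rises to a double bond. C9-C1 drops to a single bond. C2-C9 rises to a double bond. So one molecule goes in and two come out.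

Now the calculation. The saddle point and the minima on both sides were optimised at B3LYP-D3(BJ)/def2-SVP in the gas phase. Every other level is a single point on those geometries. Three things are open. How high is the barrier at each level? What is the reaction energy at each level? How far does each barrier stand from the one at the geometry's own level?

Unless something else is named, an energy here is an electronic energy at B3LYP-D3(BJ)/def2-SVP in the gas phase, and a barrier is counted from the reactant at its lowest located minimum.

I begin with the barriers. The calculation gives a 27.4 kcal/mol barrier in electronic energy above the reactant at its lowest located minimum at B3LYP-D3(BJ)/def2-SVP in the gas phase. Next on my list comes a 26.7 kcal/mol barrier in electronic energy above the reactant at its lowest located minimum at B3LYP/6-31G(d)//B3LYP-D3(BJ)/def2-SVP in the gas phase. Beside it I set a 26.0 kcal/mol barrier in electronic energy above the reactant at its lowest located minimum at B3LYP-D3(BJ)/6-31G(d)//B3LYP-D3(BJ)/def2-SVP in the gas phase. Three levels remain, all on one basis set, one functional after another. I take a 29.2 kcal/mol barrier in electronic energy above the reactant at its lowest located minimum at M06-2X/def2-TZVP//B3LYP-D3(BJ)/def2-SVP in the gas phase. Then I note a 31.8 kcal/mol barrier in electronic energy above the reactant at its lowest located minimum at PBE0-D3(BJ)/def2-TZVP//B3LYP-D3(BJ)/def2-SVP in the gas phase. The list closes with a 29.9 kcal/mol barrier in electronic energy above the reactant at its lowest located minimum at ωB97X-D/def2-TZVP//B3LYP-D3(BJ)/def2-SVP in the gas phase.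

Now the step as a whole, from the ring to the two separate molecules. I open with a 21.3 kcal/mol reaction energy in electronic energy between the separate, relaxed molecules of the two sides at B3LYP-D3(BJ)/def2-SVP in the gas phase. Next I write down an 18.2 kcal/mol reaction energy in electronic energy between the separate, relaxed molecules of the two sides at B3LYP/6-31G(d)//B3LYP-D3(BJ)/def2-SVP in the gas phase. Then comes a 21.1 kcal/mol reaction energy in electronic energy between the separate, relaxed molecules of the two sides at B3LYP-D3(BJ)/6-31G(d)//B3LYP-D3(BJ)/def2-SVP in the gas phase. The remaining three start with a 14.7 kcal/mol reaction energy in electronic energy between the separate, relaxed molecules of the two sides at M06-2X/def2-TZVP//B3LYP-D3(BJ)/def2-SVP in the gas phase. After that I have a 24.2 kcal/mol reaction energy in electronic energy between the separate, relaxed molecules of the two sides at PBE0-D3(BJ)/def2-TZVP//B3LYP-D3(BJ)/def2-SVP in the gas phase. I finish this round with a 16.6 kcal/mol reaction energy in electronic energy between the separate, relaxed molecules of the two sides at ωB97X-D/def2-TZVP//B3LYP-D3(BJ)/def2-SVP in the gas phase.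

Back to the barrier, and to the shifts, in the same order of levels. Set against B3LYP-D3(BJ)/def2-SVP, B3LYP/6-31G(d)//B3LYP-D3(BJ)/def2-SVP moves the barrier, counted from the reactant at its lowest located minimum, by 0.6 kcal/mol, which counts as about the same, both in electronic energy in the gas phase. On to the next one: set against B3LYP-D3(BJ)/def2-SVP, B3LYP-D3(BJ)/6-31G(d)//B3LYP-D3(BJ)/def2-SVP lowers the barrier, counted from the reactant at its lowest located minimum, by 1.4 kcal/mol, both in electronic energy in the gas phase. I turn to the remaining three. Set against B3LYP-D3(BJ)/def2-SVP, M06-2X/def2-TZVP//B3LYP-D3(BJ)/def2-SVP raises the barrier, counted from the reactant at its lowest located minimum, by 1.8 kcal/mol, both in electronic energy in the gas phase. Then, set against B3LYP-D3(BJ)/def2-SVP, PBE0-D3(BJ)/def2-TZVP//B3LYP-D3(BJ)/def2-SVP raises the barrier, counted from the reactant at its lowest located minimum, by 4.4 kcal/mol, both in electronic energy in the gas phase. And for the closing entry, set against B3LYP-D3(BJ)/def2-SVP, ωB97X-D/def2-TZVP//B3LYP-D3(BJ)/def2-SVP raises the barrier, counted from the reactant at its lowest located minimum, by 2.5 kcal/mol, both in electronic energy in the gas phase.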